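Student: How far along its path does the saddle point lie in this loss of carbon monoxide, `N#Cc1ccc([C:8]2=[C:1](Cl)[C@H:9]3CC[C@@H:2]2[C:3]3=[O:7])cc1>>N#Cc1ccc([C:8]2=[CH:2]CC[CH:9]=[C:1]2Cl)cc1.[C-:3]#[O+:7]`, and does the step go with others of its class?

Tutor: The bonds that have to break are C9-C3 and C2-C3, the two links that hold the carbonyl carbon C3 in the reactant, and both break in the same step. As drawn, from left to right, this step is a cheletropic loss of carbon monoxide from a cyclic ketone to a diene.

Let us go through the reactant atom by atom. Its skeleton is a six-membered carbon ring: C8, C1, C9, two methylene carbons, C2, and back to C8. The carbonyl carbon C3 spans this ring from C9 to C2, which makes the molecule bicyclic, with C9 and C2 as its bridgeheads. Besides those two neighbours, C3 has only O7, joined to it by a double bond. C9 and C2 each carry one hydrogen, and each is joined to one of the methylene carbons. Those two methylene carbons are linked to each other, and none of their bonds is on the list of changes. The remaining bridge is the drawn double bond C1-C8.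

The substituents sit on that double bond. C1 bears a chlorine atom and stands next to C9. C8 bears a phenyl ring with a cyano group at the position opposite the point of attachment, and C8 stands next to C2. The two breaking bonds therefore start from bridgeheads with different neighbours: C9 has the chlorine-bearing carbon beside it, and C2 has the carbon bearing the cyanophenyl group.

No bond forms between atoms that were apart in the reactant; everything else is a change of order. C1-C8 drops to a single bond. C9-C1 rises to a double bond, and C8-C2 rises to a double bond. C3-O7 rises to a triple bond, and C3 and O7 depart as free carbon monoxide, `[C-]#[O+]`. The six carbons of the ring stay joined in the diene `N#Cc1ccc([C:8]2=[CH:2]CC[CH:9]=[C:1]2Cl)cc1`, which keeps the chlorine atom on C1, the cyanophenyl group on C8, and one hydrogen each on C9 and C2. The cyano group and the phenyl ring carry no bond that changes.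

Energies are electronic, at B3LYP-D3(BJ)/def2-SVP in the gas phase, counted from the minimum at the reactant end of the path; how far a bond has come means the share made of its change in Wiberg bond order between the path's two ends. The step has a barrier of 35.4 kcal/mol and a reaction energy of +9.8 kcal/mol. The saddle point in numbers: C9-C3 2.17 Å (bond order 0.36) and C2-C3 2.04 Å (bond order 0.43). There the two breaking bonds have come 57% of their way on the mean; in its class, 333 steps computed alike, the median is 58% and eight of ten lie between 56% and 60%: this step lies at the lower edge of that span, within a point of its end. Of these steps the half with a reaction energy of +28.4 kcal/mol or under has its saddle points at a median of 57%, the other half at 58%: within a point of each other: in this class the two halves do not part; this step is of the less uphill half. Over 87 classes computed alike the classes' saddle points lie at a median of 27% in the most downhill third of the classes, by their median reaction energies (-107.9 kcal/mol to -31.5 kcal/mol), of 39% in the middle third and of 51% in the third at the uphill end (-9.5 kcal/mol to +39.7 kcal/mol); this step's class, at +28.4 kcal/mol, stands in the last third; for related steps textbooks know this direction, the more downhill the earlier the saddle point, as the Hammond postulate. On a next step of this step's class allow for 2 points to either side of the class's median: eight of ten or more of its steps lie within that.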